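What the forecaster could see were the structures, the bonds that change, the level, the medium and the question asked. No number of the calculation lay before it. The step as drawn is `O=C1CC[N+:3](=[CH2:5])[N-:8]1.C1CC1[CH:2]=[CH2:9]>>O=C1CC[N:3]2[CH2:5][CH2:9][C@H:2](C3CC3)[N:8]12`. The step drawn here, read from left to right, is a 1,3-dipolar cycloaddition of an azomethine imine to an alkene. Partner A is `[CH2:5]=[N+:3]1CCC(=O)[N-:8]1`, which bears N3, C5 and N8, and partner B is `[CH2:9]=[CH:2]C1CC1`, which bears C2 and C9. Partner A is built on a five-membered ring that carries a carbonyl group. In that ring N3 and N8 are bonded to each other, and the carbonyl carbon stands next to N8. Outside the ring N3 carries C5 through a double bond; N3 bears the formal positive charge and N8 the formal negative one. Partner B has a double bond between C2 and C9, with the cyclopropyl group on C2 and C9 as the methylene end. Two bonds form, C5-C9 and N8-C2, and they close a new ring onto the old one. As drawn, C5-N3 drops to a single bond and C9-C2 drops to a single bond.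

From these structures the forecaster reasoned that the carbonyl group would drain electron density from N8 and leave C5 fairly electrophilic. It expected the cyclopropyl group to donate into the alkene, which would make C9 the nucleophilic end. The forecaster concluded that C5-C9 should be the closer contact at the saddle point, and that N8-C2 should still be long. The forecaster argued that the step would form two sigma bonds at the expense of two pi bonds and would be exothermic, so the transition state should be early. For the barrier the forecaster reasoned that the dipole was already held in a reactive planar shape and that the alkene was unactivated. It expected the distortion of the two partners to govern the height.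

The calculation locates a saddle point with a single imaginary frequency of 355i cm-1. Across the carbon-carbon gap this structure has a C5-C9 distance of 2.12 Å at the transition state. The forecast of 2.18 Å for C5-C9 proved 0.06 Å too long, which counts as a hit. Across the carbon-nitrogen gap stands an N8-C2 distance of 2.39 Å. The forecast of 2.45 Å for N8-C2 proved 0.06 Å too long, which counts as a hit. The finished ring has a C5-C9 distance of 1.54 Å at the product end of the path and an N8-C2 distance of 1.46 Å.

How far have the bonds come at the saddle point? For that question, charges are IAO charges and bond orders are Wiberg bond orders in the IAO basis, at B3LYP-D3(BJ)/def2-SVP. The forming bonds show a C5-C9 bond order of 0.42 at the transition state and an N8-C2 bond order of 0.23. The two drawn double bonds stand at a C5-N3 bond order of 1.36 and a C9-C2 bond order of 1.51. C5-C9 has made 42% of its change in bond order, and N8-C2 has made 24% of its change in bond order. On average the two forming bonds stand at 33% of their change in bond order. The blind forecast that the transition state would be early holds: the transition state is early. Two further facts describe the path. Along the path the bonds change in one stage, and C5-C9 is further along than N8-C2 at the transition state. Turning to the motion across the saddle point, C5-C9 makes up 80% of the stretching of the two forming bonds in the imaginary mode, and N8-C2 makes up 20% of the stretching of the two forming bonds in the imaginary mode.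

Which orbital pair of the separate partners stands closer in energy? Partner B offers the HOMO of partner B at -6.6 eV at B3LYP-D3(BJ)/def2-SVP, and partner A offers the LUMO of partner A at -1.7 eV at B3LYP-D3(BJ)/def2-SVP. Partner A in turn offers the HOMO of partner A at -6.2 eV at B3LYP-D3(BJ)/def2-SVP, and partner B offers the LUMO of partner B at 0.4 eV at B3LYP-D3(BJ)/def2-SVP. The gap from the HOMO of partner B to the LUMO of partner A at B3LYP-D3(BJ)/def2-SVP, 4.9 eV, is smaller than the gap from the HOMO of partner A to the LUMO of partner B at B3LYP-D3(BJ)/def2-SVP, 6.6 eV. Between the partners, partner B has given up 0.08 e of charge at the transition state, and partner A has taken up 0.08 e of charge at the transition state.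

What remains is the height of the path. Energies are given in electronic energy at ωB97M-V/def2-TZVP//B3LYP-D3(BJ)/def2-SVP in the gas phase and a barrier is counted from the complex of the two partners, unless something else is named. The step as a whole comes with a -38.1 kcal/mol reaction energy at ωB97M-V/def2-TZVP//B3LYP-D3(BJ)/def2-SVP in the gas phase, in electronic energy, between the minima at the two ends of the path. Going from the gas phase to the SMD (solvation model based on density) continuum model of acetonitrile at B3LYP-D3(BJ)/def2-SVP, in electronic energy, raises the barrier, counted from the separated molecules, by 3.8 kcal/mol. Going from the gas phase to the SMD (solvation model based on density) continuum model of toluene at B3LYP-D3(BJ)/def2-SVP, in electronic energy, raises the barrier, counted from the separated molecules, by 2.1 kcal/mol. The remaining question is how the barrier from the complex depends on the method. With the saddle point and the minima on both sides kept as optimised at B3LYP-D3(BJ)/def2-SVP, the barrier in electronic energy above the complex of the two partners in the gas phase comes to 11.0 kcal/mol at B3LYP-D3(BJ)/def2-SVP, 12.9 kcal/mol at B3LYP/6-31G(d), 14.2 kcal/mol at M06-2X/6-311+G(d,p), 15.8 kcal/mol at M06-2X/def2-TZVP and 15.0 kcal/mol at ωB97M-V/def2-TZVP. The blind forecast of 16.5 kcal/mol for the barrier in electronic energy above the complex of the two partners at ωB97M-V/def2-TZVP//B3LYP-D3(BJ)/def2-SVP in the gas phase proved 1.5 kcal/mol too high, which counts as a hit.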